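What has to happen to the bonds in `C/[N:2]=[C:6](\c1ccc(C#N)cc1)[O:1][C:4](C)=O>>C[N:2]([C:6](c1ccc(C#N)cc1)=[O:1])[C:4](C)=O`, and how high is the barrier of this step?

The bond to be made is N2-C4, and the bond to be broken is O1-C4. As drawn, from left to right, this step is a Mumm rearrangement. Let us read the reactant atom by atom. N2 bears a methyl group and stands in a double bond to C6. C6 has three neighbours: N2, O1 and a benzene ring, and that ring carries a cyano group in the para position. O1 is a bridge with two single bonds, one to C6 and one to C4. C4 is the carbon of an acetyl group: it bears a methyl group and a carbonyl oxygen, and its third neighbour is O1. In the reactant, N2 and C4 have no bond between them; they are linked through the chain N2, C6, O1, C4, which holds three bonds.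

Two further bonds of that chain change as well. C6-O1 rises to a double bond, and C6-N2 drops to a single bond. The acetyl group stays whole and changes its partner from O1 to N2. The methyl group on N2, the benzene ring on C6 and the cyano group stay as drawn.

What is new in the product is the N2-C4 bond and a second carbonyl group, at C6 with O1 as its oxygen: N2 now bears the methyl group and two carbonyl carbons.

Counted from the reactant at its lowest located minimum: electronic energies, gas phase, geometries from B3LYP-D3(BJ)/def2-SVP throughout. From B3LYP-D3(BJ)/def2-SVP to ωB97M-V/def2-TZVP this step's barrier goes from 17.8 kcal/mol to 20.4 kcal/mol: by +2.6 kcal/mol. That move has a median of +1.9 kcal/mol in its class (39 steps computed alike) and runs from +0.8 kcal/mol to +2.7 kcal/mol in eight of ten: this step lies inside that span. In eight of ten or more of these steps the class's median, added to the barrier at B3LYP-D3(BJ)/def2-SVP, gave the barrier at ωB97M-V/def2-TZVP to within 1.1 kcal/mol: on a next step of the class computed alike allow for that much. For this step the sum is 19.7 kcal/mol and the barrier at ωB97M-V/def2-TZVP 20.4 kcal/mol: 0.7 kcal/mol apart, within the allowance.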